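Bonds to track in `O=[S:7]1(=O)[CH2:9][CH:3]=[CH:8][C@H:1]1c1ccc(Br)cc1>>O=[S:7]=O.Brc1ccc(/[CH:1]=[CH:8]/[CH:3]=[CH2:9])cc1`: C9-S7 and C1-S7 have to break. As drawn, from left to right, this step is a cheletropic loss of sulfur dioxide from a 3-sulfolene to a diene.

Left side, one molecule: a five-membered ring of S7, C9, C3, C8 and C1. S7 is the sulfone sulfur, carrying two doubly bonded oxygens besides its two ring carbons. C9 is a methylene carbon with two hydrogens. C3 and C8 each carry one hydrogen and share the ring's double bond. C1 carries one hydrogen and a para-bromophenyl ring, and it is the one stereocentre drawn. Right side, two molecules. One is sulfur dioxide, S7 with its two oxygens and no carbon attached. The other is an open-chain diene of four carbons, C1, C8, C3 and C9, with the para-bromophenyl ring on C1 at one end and a methylene end at C9. No bond joins a new pair of atoms. C9-C3 rises to a double bond. C8-C1 rises to a double bond. C3-C8 drops to a single bond. C1 is no longer a stereocentre on the right: its double bond to C8 is drawn trans, with the aryl ring and C3 on opposite sides.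

The energies are electronic, in the gas phase; by reaction energy is meant the difference between the separate, relaxed molecules of the two sides; the geometries come from B3LYP-D3(BJ)/def2-SVP and stay the same at both levels. The reaction energy of this step is 3.4 kcal/mol at B3LYP-D3(BJ)/def2-SVP, 13.6 kcal/mol at ωB97M-V/def2-TZVP; that is a shift of +10.2 kcal/mol. Among the 493 steps counted for this class, the shift has its median at +8.8 kcal/mol; +7.6 kcal/mol to +10.1 kcal/mol holds eight of ten; this step is among those counted and lies over that span. For a further step of this class, the reaction energy at ωB97M-V/def2-TZVP is estimated as the one at B3LYP-D3(BJ)/def2-SVP plus 8.8 kcal/mol, allowing 1.3 kcal/mol, that span's farthest reach from its median; it is the shift's spread that the margin measures: how near either level comes to the true value is another matter. This step by the rule: 3.4 kcal/mol plus 8.8 kcal/mol comes to 12.2 kcal/mol; at ωB97M-V/def2-TZVP the calculation gives 13.6 kcal/mol, 1.4 kcal/mol away, outside the margin.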